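The forecaster's first thought on seeing the structures: it pictured one carbon-hydrogen bond adding across a carbonyl group through a ring of four reacting atoms. Before I retell the rest, the bookkeeping from the drawings. The reaction is `C[C:8](O)=[O:6].C[CH:2](N)O>>C[C:8](O)([OH:6])[C:2](C)(N)O`. As for names, partner A is `C[CH:2](N)O`, which bears C2 and H2, and partner B is `C[C:8](=[O:6])O`, which bears O6 and C8. On C2 sit a methyl group, an amino group and a hydroxyl group besides H2. On C8 sit a methyl group, a hydroxyl group and the doubly bonded O6. Read off the drawings: C2-H2 breaks, C2-C8 forms, H2-O6 forms, and C8-O6 drops to a single bond. The product `C[C:2](N)(O)[C:8](C)(O)[OH:6]` then has two hydroxyl groups on C8.

Now the reasoning. The forecaster reasoned that a ring of this size would align the transferring atoms poorly, so the barrier should be high whatever the substituents. It thought the lone pairs on the nitrogen and oxygen at C2 would push density into the carbon-hydrogen bond and help the transfer a little. It reasoned that the hydroxyl group on C8 would dampen the pull of the carbonyl carbon. The forecaster expected the energy balance to be near zero or unfavourable, since a carbonyl pi bond and a carbon-hydrogen bond would be traded for a carbon-carbon and an oxygen-hydrogen single bond. The forecaster concluded that this balance should push the transition state toward the product side. For the geometry it expected the carbon-carbon contact to be still long, because carbon-carbon formation should trail the hydrogen transfer. The hydrogen was expected to sit slightly past the middle of its way to oxygen. The forecaster judged that the transition state would be late.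

On to the computed saddle point, geometry to begin with. The optimised structure has C2-C8 at 2.14 Å at the transition state, against C2-C8 at 1.56 Å at the product end of the path. The blind forecast of 2.05 Å for C2-C8 at the transition state is 0.09 Å shorter than the calculated value and counts as a hit. The hydrogen comes next: the calculation finds H2-O6 at 1.24 Å, while the bond it leaves shows C2-H2 at 1.48 Å. On the oxygen-hydrogen distance, the forecast of 1.35 Å for H2-O6 is 0.11 Å longer than the calculated value and counts as a hit.

For the energy I need the convention, noted once: barriers are counted from the complex of the two partners; unless something else is named they are given in electronic energy, in the gas phase, at ωB97M-V/def2-TZVP//B3LYP-D3(BJ)/def2-SVP. Getting over the four-membered ring costs a barrier in electronic energy above the complex of the two partners at ωB97M-V/def2-TZVP//B3LYP-D3(BJ)/def2-SVP in the gas phase that comes to 91.1 kcal/mol. The blind forecast of 50.0 kcal/mol for the barrier in electronic energy above the complex of the two partners at ωB97M-V/def2-TZVP//B3LYP-D3(BJ)/def2-SVP in the gas phase lies 41.1 kcal/mol under the calculated value.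

What remains is where on the path the saddle point lies. A note on definitions: the charges are IAO charges and the bond orders are of Wiberg's kind, in the IAO basis, at B3LYP-D3(BJ)/def2-SVP. Bond by bond, C2-H2 has covered 75% of the way to its product bond order at the transition state, C2-C8 has covered 36% of the way to its product bond order and H2-O6 has covered 40% of the way to its product bond order. Over the set, the three forming and breaking bonds have made 50% of their change in bond order on average. Regarding the position, the blind forecast that the transition state would be late does not hold: this is a central transition state.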